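One bond has to be made and one broken in `CC(C)/[CH:3]=[CH:6]/[CH2:9][SiH3:4]>>CC(C)[C@H:3]([CH:6]=[CH2:9])[SiH3:4]`: Si4-C3 forms and Si4-C9 breaks. The silicon atom starts on the methylene end C9 and finishes on C3, the carbon that carries the isopropyl group. The double bond of the drawing shifts along the chain as well: C9-C6 rises to a double bond and C6-C3 drops to a single bond. The step drawn here, read from left to right, is a 1,3-silyl shift of an allylsilane. In the product C3 carries four different groups: the silyl group, the isopropyl group, the vinyl group and a hydrogen.

How high does the saddle point between these two structures lie? When one speaks of the barrier of this step, which number is meant? How far does that number depend on the kind of energy quoted, and how far on the level of theory?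

A convention comes first: what follows is electronic energy at ωB97M-V/def2-TZVP on geometries from B3LYP-D3(BJ)/def2-SVP in the gas phase wherever nothing else is named, with each barrier counted from the reactant at its lowest located minimum. For this one saddle point, the calculation gives a 48.7 kcal/mol barrier in electronic energy above the reactant at its lowest located minimum at ωB97M-V/def2-TZVP//B3LYP-D3(BJ)/def2-SVP in the gas phase.

Beside it the computed values place a 47.8 kcal/mol barrier in electronic energy with zero-point energy above the reactant at its lowest located minimum at ωB97M-V/def2-TZVP//B3LYP-D3(BJ)/def2-SVP in the gas phase, and going from electronic energy to electronic energy with zero-point energy at B3LYP-D3(BJ)/def2-SVP in the gas phase moves the barrier, counted from the reactant at its lowest located minimum, by 0.9 kcal/mol, which counts as about the same. Enthalpy comes next: the step shows a 47.2 kcal/mol barrier in enthalpy above the reactant at its lowest located minimum at ωB97M-V/def2-TZVP//B3LYP-D3(BJ)/def2-SVP in the gas phase, and going from electronic energy to enthalpy at B3LYP-D3(BJ)/def2-SVP in the gas phase lowers the barrier, counted from the reactant at its lowest located minimum, by 1.5 kcal/mol.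

The free energy of activation is the difference in Gibbs free energy between the saddle point and the reactant, the quantity that transition state theory places in the exponent of the rate constant. In the harmonic treatment the step shows a 49.2 kcal/mol barrier in free energy (harmonic, 1 atm) above the reactant at its lowest located minimum at ωB97M-V/def2-TZVP//B3LYP-D3(BJ)/def2-SVP in the gas phase, and going from electronic energy to free energy (harmonic, 1 atm) at B3LYP-D3(BJ)/def2-SVP in the gas phase moves the barrier, counted from the reactant at its lowest located minimum, by 0.5 kcal/mol, which counts as about the same. Treating the low modes separately yields a 48.7 kcal/mol barrier in free energy (low modes after Grimme, 1 atm) above the reactant at its lowest located minimum at ωB97M-V/def2-TZVP//B3LYP-D3(BJ)/def2-SVP in the gas phase, and going from electronic energy to free energy (low modes after Grimme, 1 atm) at B3LYP-D3(BJ)/def2-SVP in the gas phase moves the barrier, counted from the reactant at its lowest located minimum, by 0.0 kcal/mol, which counts as about the same. A switch of standard state remains to be looked at. With harmonic modes it brings a 49.2 kcal/mol barrier in free energy (harmonic, 1 M) above the reactant at its lowest located minimum at ωB97M-V/def2-TZVP//B3LYP-D3(BJ)/def2-SVP in the gas phase, and going from electronic energy to free energy (harmonic, 1 M) at B3LYP-D3(BJ)/def2-SVP in the gas phase moves the barrier, counted from the reactant at its lowest located minimum, by 0.5 kcal/mol, which counts as about the same. With the low modes treated separately it brings a 48.7 kcal/mol barrier in free energy (low modes after Grimme, 1 M) above the reactant at its lowest located minimum at ωB97M-V/def2-TZVP//B3LYP-D3(BJ)/def2-SVP in the gas phase, and going from electronic energy to free energy (low modes after Grimme, 1 M) at B3LYP-D3(BJ)/def2-SVP in the gas phase moves the barrier, counted from the reactant at its lowest located minimum, by 0.0 kcal/mol, which counts as about the same.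

What of the level of theory, with the geometries held fixed? Keeping the structures of the saddle point and of the minima on both sides as B3LYP-D3(BJ)/def2-SVP gave them, the barrier in electronic energy above the reactant at its lowest located minimum in the gas phase is 51.0 kcal/mol at B3LYP-D3(BJ)/def2-SVP, 52.6 kcal/mol at B3LYP/6-31G(d), 49.8 kcal/mol at B3LYP-D3(BJ)/def2-TZVP and 48.7 kcal/mol at ωB97M-V/def2-TZVP. Two of these levels can also be read directly against the level of the geometries. Set against B3LYP-D3(BJ)/def2-SVP, B3LYP/6-31G(d)//B3LYP-D3(BJ)/def2-SVP raises the barrier, counted from the reactant at its lowest located minimum, by 1.6 kcal/mol, both in electronic energy in the gas phase. Set against B3LYP-D3(BJ)/def2-SVP, B3LYP-D3(BJ)/def2-TZVP//B3LYP-D3(BJ)/def2-SVP lowers the barrier, counted from the reactant at its lowest located minimum, by 1.2 kcal/mol, both in electronic energy in the gas phase.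

Where does the step lead? The step has a reaction energy in electronic energy between the minima at the two ends of the path at B3LYP-D3(BJ)/def2-SVP in the gas phase that comes to 4.0 kcal/mol. It also has a reaction energy in electronic energy between the minima at the two ends of the path at ωB97M-V/def2-TZVP//B3LYP-D3(BJ)/def2-SVP in the gas phase that comes to 3.6 kcal/mol.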